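Problem. The amino diol `CC(O)C(O)N(C)N` rearranges to `CC(C(O)O)N(C)N`, written with labels as `C[N:1](N)[CH:4](O)[CH:9](C)[OH:8]>>C[N:1](N)[CH:9](C)[CH:4](O)[OH:8]`. How high is the barrier of this step, and what is its reaction energy? On the convention of the answer: what follows is electronic energy at B3LYP-D3/TZVP in the gas phase wherever nothing else is named, with each barrier counted from the reactant as the data set optimised it on its own. The RGD1 data set reports no path followed from this saddle point at a DFT level; it assigned the saddle point to this reaction with a trained classifier; the energies, at B3LYP-D3/TZVP, are the set's own, and the bond orders and charges are ours, at B3LYP-D3(BJ)/def2-SVP on the set's geometries.

Solution. Read the two drawings side by side. In the reactant, C4 carries a hydroxyl group and the hydrazine nitrogen N1, which itself bears a methyl group and an amino group. Its neighbour C9 carries a methyl group and the hydroxyl oxygen O8. In the product, N1 sits on C9 and O8 sits on C4, so C4 now holds two hydroxyl groups. The link between C4 and C9 is the same in both drawings. The two substituents have simply swapped places across it.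

That fixes the list of bonds. C9-N1 forms and C4-O8 forms. C9-O8 breaks and C4-N1 breaks. The four reacting atoms N1, C4, C9 and O8 make a ring of four at the saddle point, and O8 keeps its hydrogen in both drawings.

What does that ring look like? The calculation gives 1.75 Å for C9-N1 and 2.30 Å for C4-O8 and 2.15 Å for C9-O8 and 1.80 Å for C4-N1 at the transition state.

How are the two groups held at those distances? A word on the measures: bond orders are Wiberg bond orders in the IAO basis and charges are IAO charges, at B3LYP-D3(BJ)/def2-SVP on the data set's geometries. For nitrogen the calculation gives a C9-N1 bond order of 0.58 at the transition state and a C4-N1 bond order of 0.50. For oxygen it gives a C9-O8 bond order of 0.23 and a C4-O8 bond order of 0.16.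

How far has each oxygen bond come? On the breaking one, C9-O8 stands at 79% of its change in bond order. On the forming one, C4-O8 stands at 14% of its change in bond order. For the two new bonds set against each other, at the transition state, C9-N1 is further along than C4-O8.

Where does the charge sit when the hydroxyl group is held like this? The calculation finds O8 with a charge of -0.90 e at the transition state and C4 with a charge of 0.26 e.

How evenly do the four changes run, and where does the saddle point stand between the two sides? The calculation gives a synchronicity of 0.76 at the transition state, and the four forming and breaking bonds have made 50% of their change in bond order on average at the transition state. By this measure the transition state is central.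

Now the price of the swap. How high is the climb? The calculation gives a 79.9 kcal/mol barrier in electronic energy at B3LYP-D3/TZVP in the gas phase (above the reactant as the data set optimised it on its own).

How do the two isomers compare in energy? The calculation gives a -4.0 kcal/mol reaction energy in electronic energy at B3LYP-D3/TZVP in the gas phase (between the molecules of the two sides, each as the data set optimised it on its own).

And the way back? For that direction the calculation gives a reverse barrier of 84.0 kcal/mol in electronic energy at B3LYP-D3/TZVP in the gas phase (above the product as the data set optimised it on its own).

The answer: a barrier of 79.9 kcal/mol in electronic energy at B3LYP-D3/TZVP in the gas phase (above the reactant as the data set optimised it on its own); a reaction energy of -4.0 kcal/mol in electronic energy at B3LYP-D3/TZVP in the gas phase (between the molecules of the two sides, each as the data set optimised it on its own).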